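Made and broken in `CC(C)[CH:1]=[N+:5]=[C-:7]C.[CH4:4]>>CC(C)[CH2:1][N:5]=[C:7](C)[CH3:4]`: C4-C7 and C1-H4 are made, C4-H4 is broken. A carbon-carbon bond forms, a carbon-hydrogen bond forms, a carbon-hydrogen bond breaks and a carbon-nitrogen double bond becomes a single bond: this pattern the step shares with the other members of its class, steps that start from two molecules, all from a public data set, all recomputed alike. Membership goes by the changing bonds and by which of them share an atom, not by what else the molecules bear; the largest member has 10 non-hydrogen atoms.

Two molecules go in. One is an open chain whose reacting core is three atoms long: C1, N5 and C7, joined by two cumulated double bonds. N5 carries a formal positive charge and C7 a formal negative charge, which leaves the molecule neutral overall. C1 bears one hydrogen and an isopropyl group, attached through that group's central carbon, which itself bears two methyl groups. C7 bears one methyl group and no hydrogen. The partner is methane, with C4 as its carbon and H4 as the one of its four hydrogens that changes partner. The methane is split across the two ends of the core: its methyl fragment, centred on C4, goes to C7, and H4 goes to C1. C1-N5 drops to a single bond. The product is a neutral imine: C1 is now a methylene carbon between the isopropyl group and N5, C7 carries two methyl groups, and both formal charges are gone.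

Barriers from the separated molecules, in electronic energy, in the gas phase, on geometries optimised at B3LYP-D3(BJ)/def2-SVP. The barrier of this step: 39.2 kcal/mol at B3LYP-D3(BJ)/def2-SVP; 41.7 kcal/mol at ωB97M-V/def2-TZVP; the move, +2.5 kcal/mol. That move has a median of +3.1 kcal/mol in its class (78 steps computed alike) and runs from +1.0 kcal/mol to +6.3 kcal/mol in eight of ten: this step lies inside that span. Here the allowance outweighs the class's median move, +3.1 kcal/mol; take the barrier at B3LYP-D3(BJ)/def2-SVP of a next step computed alike and add the median of its class; the barrier at ωB97M-V/def2-TZVP should lie within 3.2 kcal/mol of that: in the class itself that held for eight of ten or more of the steps. Taken as it is, this step's barrier at B3LYP-D3(BJ)/def2-SVP misses the one at ωB97M-V/def2-TZVP by 2.5 kcal/mol; once the median is added the distance is 0.6 kcal/mol (the sum: 42.3 kcal/mol): within the allowance. This step is one of the 78 steps counted.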